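`C[Si](C)(C)O/[CH:2]=[CH:9]/[CH2:7][B:4]1OCCO1`

The bond B4-C2 has to form and the bond B4-C7 has to break in `C[Si](C)(C)O/[CH:2]=[CH:9]/[CH2:7][B:4]1OCCO1>>C[Si](C)(C)O[C@H:2]([CH:9]=[CH2:7])[B:4]1OCCO1`. As drawn, from left to right, this step is a 1,3-borotropic shift of an allylboron compound. The reactant and the product are isomers, and the reacting atoms of the reactant make up a chain of three carbons, C2, C9 and C7, with boron atom B4 on its far end. C2 carries one hydrogen and an oxygen atom, and that oxygen is bonded to a silicon atom with three methyl groups. C2 is joined to C9 by a double bond, drawn trans: the oxygen on C2 and the carbon C7 on C9 stand on opposite sides of it. C9 carries one hydrogen. C7 is a methylene carbon, joined by single bonds to C9 and to B4. B4 has three bonds in the reactant, one to C7 and two to oxygen atoms. The ring around the boron atom has five members: the boron atom, two oxygen atoms and two methylene carbons. Neither this ring nor the trimethylsilyl group has a bond that changes between the two structures. The carbon chain changes as well: C7-C9 rises to a double bond and C9-C2 drops to a single bond. In the product, C2 bears hydrogen, the silylated oxygen, B4 and C9, four different groups, and it is drawn as a stereocentre of one configuration. C7 is now a terminal methylene carbon. The geometries come from B3LYP-D3(BJ)/def2-SVP; the barriers, electronic energies in the gas phase, count from the reactant at its lowest located minimum. Between B3LYP/def2-SVP and B3LYP-D3(BJ)/def2-SVP this step's barrier moves by -2.8 kcal/mol: from 47.4 kcal/mol to 44.6 kcal/mol. For that change the class's median is -2.5 kcal/mol over 49 steps computed alike; eight of ten lie between -3.0 kcal/mol and -1.6 kcal/mol; this step lies inside that span. The barrier at B3LYP/def2-SVP with the class's median added came within 0.9 kcal/mol of the barrier at B3LYP-D3(BJ)/def2-SVP in eight of ten or more of these steps: allow for as much on a next step of the class. For this step too the sum came within the allowance: 44.9 kcal/mol, 0.3 kcal/mol from its barrier at B3LYP-D3(BJ)/def2-SVP; without the median added the miss is 2.8 kcal/mol; this step is one of the 49 steps counted.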